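On seeing `c1(Cl)ccc(cc1)N(Cc1cc2c(n[c:8]1[Cl:9])cccc2)C.c1[c:3]([O-:2])ccc(F)c1>>[c:8]1([O:2][c:3]2ccc(F)cc2)c(cc2ccccc2n1)CN(c1ccc(cc1)Cl)C.[Cl-:9]`, the forecaster reasoned that the phenoxide oxygen O2 should attack the chlorine-bearing carbon C8 next to the ring nitrogen, and that chloride should leave. The change drawn is an attack by an anionic nucleophile on a halogen-bearing aromatic carbon. As drawn, the substrate bears chlorine on C8 and the 4-fluorophenoxide carries its formal charge on O2, which is bonded to C3. C8-O2 forms and C8-Cl9 breaks.

The forecaster argued that the ring nitrogen would activate C8 by taking up negative charge. The second ring was thought to spread that charge further. With chloride as the leaving group and only one activating nitrogen, no deep addition intermediate should form. The forecaster expected a single transition state resembling an addition adduct, with the leaving group partly departing and the new bond well advanced. The phenoxide should be a modest nucleophile because its charge would be delocalised into the ring, and the para fluorine should weaken it slightly further. The forecaster judged that the neighbouring aminomethyl substituent would offer no electronic activation. In the gas phase, the forecaster pictured the bare anion bound to ring and methylene hydrogens among the reactants. That anion would have to give up part of this binding and its concentrated charge to reach a more delocalised transition state. The forecaster pictured the forming C8-O2 bond as longer than in the product and C8-Cl9 as stretched, with both partners attached to a puckered C8.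

Now to the calculation. The source of both energies and geometries is OrbMol v2, a neural network potential. Barriers count from the complex of the two partners, as gas-phase electronic energy. The height of the step comes out as a barrier of 16.4 kcal/mol. The blind forecast of 17.0 kcal/mol for the barrier proved 0.6 kcal/mol too high. The energy balance of the step is a reaction energy of -25.5 kcal/mol between the path's two minima, with the products together as one complex. Just one starting arrangement and conformer of the partners was followed.

GFN2-xTB supplied both the charges and the Wiberg bond orders. Turning to the bonds at C8, the calculated geometry has a C8-O2 distance of 1.80 Å in the transition structure. The forecast of 1.85 Å for C8-O2 ended up 0.05 Å too long. The finished bond appears as C8-O2 at 1.35 Å in the path's last minimum. The bonds around O2 carry a bond order of 0.47 for C8-O2 at the transition state and a bond order of 1.21 for C3-O2. The leaving group comes next, with a bond order of 0.87 for C8-Cl9. The calculated lengths for this bond are C8-Cl9 at 1.77 Å in the path's first minimum and C8-Cl9 at 1.81 Å at the saddle point. The forecast of 2.15 Å for C8-Cl9 ended up 0.34 Å too long. The potential approximates ωB97M-V in def2-TZVPD. One shift fitted to DFT on similar steps lowered the energy of the saddle point by three tenths of a kcal/mol.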